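`[H]/N=[C:1](C)\[N:8]=[C:4](\NC)[NH2:5]`

The bond C1-N5 forms, while N8-C1 breaks and C4-N5 breaks. These changes turn `[H]/N=[C:1](C)\[N:8]=[C:4](\NC)[NH2:5]` into two molecules, `CN[C:4]#[N:8]` and `[H]/N=[C:1](/C)[NH2:5]`. In the reactant as drawn, N8 is the bridge between the two carbon centres: it is singly bonded to C1 and doubly bonded to C4. C1 also carries a methyl group and an imine nitrogen, and C4 carries a methylamino group and the amino nitrogen N5. The amino group N5 is handed over from C4 to C1, and N8 stays with C4, where the drawn double bond C4-N8 rises to a triple bond, giving the cyano group of the first product. C1 keeps its methyl group and its imine nitrogen and takes N5 in place of N8. At the saddle point the reacting atoms C1, N8, C4 and N5 form a ring of four atoms. The saddle point and the minima on both sides of it were optimised at B3LYP-D3(BJ)/def2-SVP in the gas phase; each further level enters as a single point on those structures. How high is the barrier of such an exchange across four atoms? What does the dispersion term contribute to it, and what does another level make of it? For what comes next, energies are given in electronic energy at B3LYP-D3(BJ)/def2-SVP in the gas phase, unless something else is named, and a barrier is counted from the minimum at the reactant end of the path. For the climb to the saddle point the calculation finds a 79.0 kcal/mol barrier in electronic energy above the minimum at the reactant end of the path at B3LYP-D3(BJ)/def2-SVP in the gas phase. The separation into two molecules comes with a reaction energy of 17.8 kcal/mol in electronic energy between the minima at the two ends of the path at B3LYP-D3(BJ)/def2-SVP in the gas phase. Leaving out the dispersion term, the same structures yield a 79.7 kcal/mol barrier in electronic energy above the minimum at the reactant end of the path at B3LYP/def2-SVP//B3LYP-D3(BJ)/def2-SVP in the gas phase, beside a reaction energy of 17.4 kcal/mol in electronic energy between the minima at the two ends of the path at B3LYP/def2-SVP//B3LYP-D3(BJ)/def2-SVP in the gas phase. As for the size of this correction, at B3LYP-D3(BJ)/def2-SVP, in electronic energy, the D3(BJ) dispersion term moves the barrier, counted from the minimum at the reactant end of the path, by 0.7 kcal/mol, which counts as about the same. The remaining level returns a 78.4 kcal/mol barrier in electronic energy above the minimum at the reactant end of the path at M06-2X/def2-TZVP//B3LYP-D3(BJ)/def2-SVP in the gas phase, along with a reaction energy of 16.3 kcal/mol in electronic energy between the minima at the two ends of the path at M06-2X/def2-TZVP//B3LYP-D3(BJ)/def2-SVP in the gas phase. Going from B3LYP-D3(BJ)/def2-SVP to M06-2X/def2-TZVP//B3LYP-D3(BJ)/def2-SVP, in electronic energy in the gas phase, moves the barrier, counted from the minimum at the reactant end of the path, by 0.6 kcal/mol, which counts as about the same.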